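A: The bonds to make and break stand in this step: `COc1ccccc1[C:6]1=[C:1](C)[CH2:3]C[CH2:9]1>>COc1ccccc1[C:6]1=[CH:9]C[CH:3]=[C:1]1C.[H][H]`. H3-H9 forms, and H3-C3 and C9-H9 break.

B: Read the two sides for me. What becomes of the double bond in the ring?

A: On the left the five-membered ring has one double bond, C1-C6, with the methoxyphenyl group on C6 and the methyl group on C1. On the right C1-C6 drops to a single bond, and C3-C1 and C6-C9 each rise to a double bond. C3 and C9 each give up one hydrogen, and the methylene carbon between them stays as drawn.

A: As drawn, from left to right, this step is a loss of dihydrogen from a five-membered ring (a 1,4-elimination across the ring).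

B: And H3 and H9 leave as one molecule. Where was the saddle point of this step found?

A: The saddle point and the minima on both sides were optimised at B3LYP-D3(BJ)/def2-SVP. Three other levels are single points on those geometries: M06-2X/def2-TZVP, PBE0-D3(BJ)/def2-TZVP and ωB97M-V/def2-TZVP.

B: What is open, then? How far does the barrier shift from the geometry's own level to each of the others? How high does it stand at each? And what happens to the reaction energy?

A: Unless something else is named, an energy here is an electronic energy at B3LYP-D3(BJ)/def2-SVP in the gas phase and a barrier is counted from the reactant at its lowest located minimum.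

B: Take the shifts before the barriers. What does M06-2X/def2-TZVP do?

A: Going from B3LYP-D3(BJ)/def2-SVP to M06-2X/def2-TZVP//B3LYP-D3(BJ)/def2-SVP, in electronic energy in the gas phase, raises the barrier, counted from the reactant at its lowest located minimum, by 4.9 kcal/mol.

B: Next, PBE0-D3(BJ)/def2-TZVP?

A: Going from B3LYP-D3(BJ)/def2-SVP to PBE0-D3(BJ)/def2-TZVP//B3LYP-D3(BJ)/def2-SVP, in electronic energy in the gas phase, moves the barrier, counted from the reactant at its lowest located minimum, by 0.3 kcal/mol: the two values count as about the same.

B: And ωB97M-V/def2-TZVP?

A: Going from B3LYP-D3(BJ)/def2-SVP to ωB97M-V/def2-TZVP//B3LYP-D3(BJ)/def2-SVP, in electronic energy in the gas phase, raises the barrier, counted from the reactant at its lowest located minimum, by 4.1 kcal/mol.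

B: Now the barriers themselves, in the same order of levels, with the geometry's own level in front. How high is each?

A: The barrier in electronic energy above the reactant at its lowest located minimum in the gas phase, always with the saddle point and the minima on both sides as optimised at B3LYP-D3(BJ)/def2-SVP, comes to 61.4 kcal/mol at B3LYP-D3(BJ)/def2-SVP, 66.3 kcal/mol at M06-2X/def2-TZVP, 61.7 kcal/mol at PBE0-D3(BJ)/def2-TZVP and 65.5 kcal/mol at ωB97M-V/def2-TZVP.

B: That leaves the two sides of the step. How do the separate molecules on the right stand against the reactant on the left?

A: The step comes with a 32.9 kcal/mol reaction energy in electronic energy between the separate, relaxed molecules of the two sides at B3LYP-D3(BJ)/def2-SVP in the gas phase.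

B: And the next level in the same order?

A: There the calculation has a 32.1 kcal/mol reaction energy in electronic energy between the separate, relaxed molecules of the two sides at M06-2X/def2-TZVP//B3LYP-D3(BJ)/def2-SVP in the gas phase.

B: The remaining two?

A: Next stands a 34.8 kcal/mol reaction energy in electronic energy between the separate, relaxed molecules of the two sides at PBE0-D3(BJ)/def2-TZVP//B3LYP-D3(BJ)/def2-SVP in the gas phase. Then comes a 32.7 kcal/mol reaction energy in electronic energy between the separate, relaxed molecules of the two sides at ωB97M-V/def2-TZVP//B3LYP-D3(BJ)/def2-SVP in the gas phase.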